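The question is how the boron group moves in `CC(=O)N(C)[C:7]1=[CH:1][C@@H:5]([B:6]2OCCO2)[CH:9]=[CH:4]1>>CC(=O)N(C)[C:7]1=[CH:4][C@H:9]([B:6]2OCCO2)[CH:5]=[CH:1]1`, how high the barrier is and where the transition state lies.

C5 carries one hydrogen and B6, and C5 is the one saturated carbon of the ring. Its ring neighbours are C1 and C9, and each of these bears one hydrogen. C7 stands opposite, bonded to C1 and C4, and it bears the amide nitrogen, which also carries a methyl group and an acetyl group. The boryl group is a five-membered ring of boron, two oxygen atoms and two carbon atoms. As drawn, C7-C1 and C9-C4 are the double bonds of the reactant. B6-C9 forms and B6-C5 breaks. C5-C1 and C4-C7 each rise to a double bond, while C9-C4 and C7-C1 each drop to a single bond.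

The step drawn here, read from left to right, is a [1,5]-sigmatropic shift of a boryl group around a cyclopentadiene ring.

The two sides of this step are mirror images of one molecule, which a drawing without stereo marks does not show: the step is degenerate.

The forecaster pictured B6 bridging C5 and C9 at the transition state. It reasoned that the breaking of one boron-carbon bond and the forming of the other would be a single synchronous event with neither leading. The forecaster expected no intermediate, and it concluded that the path should pass through one saddle in one stage. The forecaster reasoned that the two ends would be mirror partners of equal energy, and it concluded that the transition state should lie midway along the path. The forecaster reasoned that the two oxygen atoms should partly satisfy the empty orbital on boron, and it expected this to make the barrier somewhat larger than in the most facile boron shifts. It expected the bridged geometry to need very little ring distortion, and it concluded that the shift should remain easy.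

The path can now be followed from the reactant end. Energies are given in electronic energy at B3LYP-D3(BJ)/def2-SVP in the gas phase and a barrier is counted from the minimum at the reactant end of the path, unless something else is named. Bond orders are Wiberg bond orders in the IAO basis and charges are IAO charges.

Where does the transition state lie? The transition state lies at 49% of the stretch of the path in which the bonds change. Turning to the two bonds at B6, at 49% of the stretch of the path in which the bonds change, the electronic energy at B3LYP-D3(BJ)/def2-SVP in the gas phase is 13.5 kcal/mol above the minimum at the reactant end of the path, with B6-C9 at 1.77 Å (bond order 0.51), B6-C5 at 1.77 Å (0.52). The blind forecast that the transition state would be central holds: at the transition state the two forming and breaking bonds stand, on average, at 49% of their change in bond order; under 40% counts as early and over 60% as late, so it is central; the per cent of the stretch measures something else, the place on the way.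

Do B6-C9 and B6-C5 change together or one after the other? The blind forecast that the two bonds would change together along the path is left without a verdict here. On the shape of the path, the forecast that the path would run in one stage holds: the path runs in one stage.

Past the saddle the atoms to watch are again B6, C9 and C5, and at 97% of the stretch of the path in which the bonds change, the electronic energy at B3LYP-D3(BJ)/def2-SVP in the gas phase is 2.8 kcal/mol above the minimum at the reactant end of the path, with B6-C9 at 1.59 Å (bond order 0.85), B6-C5 at 2.24 Å (0.11). From the point at 97% of that stretch the energy has 2.8 kcal/mol yet to fall to the minimum at the product end of the path. The calculation gives a reaction energy that comes to 0.0 kcal/mol between the minima at the two ends of the path, in electronic energy at B3LYP-D3(BJ)/def2-SVP in the gas phase.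

How high is the barrier? The step has a barrier that comes to 13.9 kcal/mol above the minimum at the reactant end of the path, in electronic energy at ωB97M-V/def2-TZVP//B3LYP-D3(BJ)/def2-SVP in the gas phase. Beside it stands a barrier that comes to 13.5 kcal/mol above the minimum at the reactant end of the path, in electronic energy at B3LYP-D3(BJ)/def2-SVP in the gas phase. The blind forecast of 13.0 kcal/mol for the barrier in electronic energy above the minimum at the reactant end of the path at B3LYP-D3(BJ)/def2-SVP in the gas phase came out 0.5 kcal/mol too low, which counts as a hit.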